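A: The forecaster had the structures, the bonds that change and the question in front of it, and it had no number of the calculation. The step as drawn is `CCOC(=O)[C:9]1=[C:2](C(F)(F)F)[N:1](C)[C:3](=[O:5])[C:8]1=O>>CCOC(=O)[C:9](/[C:2](C(F)(F)F)=[N:1]/C)=[C:8]=O.[C-:3]#[O+:5]`.

B: What can be read off that drawing?

A: The reactant holds a five-membered ring of N1, C2, C9, C8 and C3. N1 carries a methyl group, C2 the trifluoromethyl group and C9 the ester group. C3 and C8 are neighbouring carbonyl carbons, and O5 sits on C3.

B: And which bonds does the step touch?

A: N1-C3 and C3-C8 break, and C3 leaves with O5. In the open chain N1-C2 rises to a double bond, C8-C9 rises to a double bond and C9-C2 drops to a single bond, and in the departing unit C3-O5 rises to a triple bond.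

B: What is the class of the step?

A: The step drawn here, read from left to right, is a loss of carbon monoxide from a pyrrole-2,3-dione to an imidoylketene.

B: How did the forecaster reason about the two breaking bonds?

A: The forecaster reasoned that C3-C8 was the weakest bond in the reactant, since it joins two adjacent carbonyl carbons. It expected that bond to be strongly stretched at the transition state. The forecaster expected N1-C3 to stretch less, because the nitrogen lone pair should stabilise the departing carbonyl fragment.

B: And the place of the transition state along the path?

A: The forecaster argued that the ring would give up two sigma bonds for only a ketene pi bond, an imine pi bond and the opening of the ring. It concluded that the step would cost energy, and that the transition state would be late.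

B: What about the height of the barrier?

A: The forecaster judged that the ester and trifluoromethyl groups would stiffen the conjugated frame. It expected them to do little to lower the cost of cleaving the bonds, and it guessed its barrier on those grounds.

B: Then to the optimised structures. What happens to N1-C3?

A: The calculation places N1-C3 at 1.40 Å at the reactant end of the path and N1-C3 at 2.10 Å at the transition state. The forecast of 1.75 Å for N1-C3 is 0.35 Å shorter than the calculated value.

B: And C3-C8?

A: The optimised structures have C3-C8 at 1.56 Å at the reactant end of the path and C3-C8 at 2.16 Å at the transition state. For this bond, the forecast of 2.20 Å for C3-C8 is 0.04 Å longer than the calculated value and counts as a hit. The guess that N1-C3 would stretch less does not hold, since it lengthens more than C3-C8.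

B: Lengths are one measure. What do the bond orders say?

A: The bond orders are of Wiberg's kind, in the IAO basis and the charges are IAO charges, at B3LYP-D3(BJ)/def2-SVP. In the calculation, the bond order of N1-C3 at the transition state, 0.30, and that of C3-C8, 0.31, are about the same. The chain at that point shows an N1-C2 bond order of 1.75 at the transition state, a C8-C9 bond order of 1.41 and a C9-C2 bond order of 1.10, and the departing unit has a C3-O5 bond order of 2.35.

B: How far have the two breaking bonds come?

A: N1-C3 has covered 73% of the way to its product bond order, and C3-C8 has covered 65% of the way to its product bond order. The two breaking bonds have made 69% of their change in bond order on average. The blind forecast that the transition state would be late holds: this is a late transition state.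

B: Is there any break in the path?

A: Along the path the bonds change in one stage, with a synchronicity of 0.94 at the transition state.

B: What do the two carbonyl carbons carry?

A: The computed charges put C3 with a charge of 0.38 e at the reactant end of the path and C3 with a charge of 0.21 e at the transition state. Its ring neighbour appears as C8 with a charge of 0.32 e at the reactant end of the path and C8 with a charge of 0.44 e at the transition state.

B: Now the energies. What is the footing?

A: What follows is electronic energy at ωB97M-V/def2-TZVP on geometries from B3LYP-D3(BJ)/def2-SVP in the gas phase wherever nothing else is named, with each barrier counted from the minimum at the reactant end of the path. Between the two ends the calculation has a reaction energy of 21.9 kcal/mol in electronic energy between the minima at the two ends of the path at ωB97M-V/def2-TZVP//B3LYP-D3(BJ)/def2-SVP in the gas phase.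

B: And how high is the saddle point?

A: In the calculation, the barrier in electronic energy above the minimum at the reactant end of the path in the gas phase, always with the saddle point and the minima on both sides as optimised at B3LYP-D3(BJ)/def2-SVP, comes to 43.1 kcal/mol at B3LYP-D3(BJ)/def2-SVP, 41.4 kcal/mol at B3LYP/6-31G(d), 50.4 kcal/mol at PBE0-D3(BJ)/def2-SVP, 46.2 kcal/mol at PBE0-D3(BJ)/def2-TZVP and 41.1 kcal/mol at ωB97M-V/def2-TZVP. The blind forecast of 36.0 kcal/mol for the barrier in electronic energy above the minimum at the reactant end of the path at ωB97M-V/def2-TZVP//B3LYP-D3(BJ)/def2-SVP in the gas phase lies 5.1 kcal/mol under the calculated value.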